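On seeing `c1ccc([C:7]#[N+:6][CH2-:1])cc1.N#CC[C:4]#[CH:2]>>N#CC[C:4]1=[CH:2][CH2:1][N:6]=[C:7]1c1ccccc1`, the forecaster thought of the negatively charged methylene carbon C1 as the end that would attack. The step drawn here, read from left to right, is a 1,3-dipolar cycloaddition of a nitrile ylide to an alkyne. Partner A is `[CH2-:1][N+:6]#[C:7]c1ccccc1`, which bears C1, N6 and C7, and partner B is `[CH:2]#[C:4]CC#N`, which bears C2 and C4. In partner A, C1 carries the formal negative charge, N6 carries the formal positive charge, and C7 bears the phenyl group. In partner B, C2 is the terminal alkyne carbon and C4 bears the cyanomethyl group. Two bonds form, C1-C2 and C7-C4. The product is a five-membered ring with the phenyl group and the cyanomethyl group on neighbouring carbons.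

The forecaster reasoned that the filled orbital of partner A should be largest on C1, which is probably mistaken, as in such a nitrile ylide that orbital is usually largest on the nitrile carbon C7. It reasoned that the empty orbital of partner B should be largest at the unsubstituted carbon C2. The forecaster concluded that the contact between C1 and C2 would dominate and that C1-C2 would be the shorter partial bond at the transition state. C7-C4 was expected to lag and stay longer, with the phenyl group shielding C7. The forecaster argued that this dipole should react readily even with a weakly activated alkyne. It thought the phenyl group should cost a little reactivity, and it thought the cyanomethyl group should make up part of that loss. The forecaster reasoned that two pi bonds become two sigma bonds, so the step should release a great deal of energy and the transition state should come early. The forecaster pictured long partial bonds and little bending of the alkyne. From all this it guessed a figure for the barrier and a figure for each forming bond.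

What does the saddle point look like? The calculation locates a transition state with a single imaginary frequency of 356i cm-1. The optimised structure has C7-C4 measuring 2.46 Å at the transition state. The forecast of 2.55 Å for C7-C4 came out 0.09 Å too long, which counts as a hit. The second new bond appears as C1-C2 measuring 2.46 Å. The forecast of 2.25 Å for C1-C2 came out 0.21 Å too short. For scale, the finished ring has C7-C4 measuring 1.49 Å at the product end of the path and C1-C2 measuring 1.50 Å.

How far have the two new bonds come at the saddle point? Here by bond order is meant the Wiberg bond order in the IAO basis, at B3LYP-D3(BJ)/def2-SVP. The computed structure has C7-C4 with a bond order of 0.20 at the transition state and C1-C2 with a bond order of 0.21. Within the partners themselves, the same structure has C4-C2 with a bond order of 2.65 and C1-N6 with a bond order of 1.48. Along the path the bonds change in one stage. At the transition state, C1-C2 and C7-C4 are about equally far along. The two forming bonds have made 20% of their change in bond order on average at the transition state. The blind forecast that the transition state would be early holds: the transition state is early.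

Now the orbitals and the energy. On the orbitals, the gap from the HOMO of partner A to the LUMO of partner B at B3LYP-D3(BJ)/def2-SVP, 5.5 eV, is smaller than the gap from the HOMO of partner B to the LUMO of partner A at B3LYP-D3(BJ)/def2-SVP, 6.5 eV. For the energies, what follows is electronic energy at ωB97M-V/def2-TZVP on geometries from B3LYP-D3(BJ)/def2-SVP in the gas phase, with each barrier counted from the separated molecules, wherever nothing else is named. The electronic distortion energy of partner A at B3LYP-D3(BJ)/def2-SVP in the gas phase, 9.7 kcal/mol, is larger than that of partner B, 7.6 kcal/mol. Against that cost of bending stands an electronic interaction energy of -15.1 kcal/mol between the two distorted partners at the transition state at B3LYP-D3(BJ)/def2-SVP in the gas phase. Going from the two separate molecules to the ring, the calculation gives a -98.0 kcal/mol reaction energy in electronic energy between the separate, relaxed molecules of the two sides at ωB97M-V/def2-TZVP//B3LYP-D3(BJ)/def2-SVP in the gas phase. That leaves the climb itself. The first figure for it is a 2.1 kcal/mol barrier in electronic energy above the separated molecules at B3LYP-D3(BJ)/def2-SVP in the gas phase. The second figure is a 5.2 kcal/mol barrier in electronic energy above the separated molecules at ωB97M-V/def2-TZVP//B3LYP-D3(BJ)/def2-SVP in the gas phase. The blind forecast of 11.0 kcal/mol for the barrier in electronic energy above the separated molecules at ωB97M-V/def2-TZVP//B3LYP-D3(BJ)/def2-SVP in the gas phase came out 5.8 kcal/mol too high.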